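`C[Si](C)(C)[N:2]=[N+:1]=[N-:4].O=C(C(F)(F)F)[CH:5]=[CH2:7]`

What stays the same in both reactions? The azide `C[Si](C)(C)[N:2]=[N+:1]=[N-:4]` adds across a terminal double bond, with N2 going to C5 and N4 going to C7. You can read this off the trifluoroacetyl member: `C[Si](C)(C)[N:2]=[N+:1]=[N-:4].O=C(C(F)(F)F)[CH:5]=[CH2:7]>>C[Si](C)(C)[N:2]1[N:1]=[N:4][CH2:7][C@H:5]1C(=O)C(F)(F)F`. The allyl member is drawn alike: `C[Si](C)(C)[N:2]=[N+:1]=[N-:4].C=CC[CH:5]=[CH2:7]>>C=CC[C@@H:5]1[N:2]([Si](C)(C)C)[N:1]=[N:4][CH2:7]1`. In each, N2-C5 and N4-C7 form and C5-C7 and N1-N2 drop to single bonds, so a ring of five atoms closes.

What has been changed? One group, the one on C5: the trifluoroacetyl group in `O=C(C(F)(F)F)[CH:5]=[CH2:7]` and the allyl group in `C=CC[CH:5]=[CH2:7]`. You see that the change sits directly on an atom that gains a bond, and C7 is its neighbour. That leaves you with some questions. What happens to the barrier? What happens to each new bond? And where does the charge go?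

Take the barrier. A word on the energies: here the level is ωB97M-V/def2-TZVP//B3LYP-D3(BJ)/def2-SVP in the gas phase, energies are told in electronic energy and a barrier is measured from the separated molecules, save where something else is named. In the calculation, going from the allyl member to the trifluoroacetyl member lowers the barrier in electronic energy above the separated molecules at ωB97M-V/def2-TZVP//B3LYP-D3(BJ)/def2-SVP in the gas phase by 4.7 kcal/mol, from 22.3 kcal/mol to 17.6 kcal/mol.

Now look at each transition state in turn. For what comes next, by bond order is meant the Wiberg bond order in the IAO basis, by charge the IAO charge, at B3LYP-D3(BJ)/def2-SVP. Where along the path does each one stand? The transition state of the allyl member is early, and the transition state of the trifluoroacetyl member is central.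

Take N2-C5, the bond that ends on the carbon carrying the group. How do the members compare there? The two members are about the same in the N2-C5 distance and the charge on N4, all at the transition state. Then turn to N4-C7, the new bond at the other end of the double bond. N4-C7 at the transition state of the allyl member, 2.10 Å, is longer than that bond at the transition state of the trifluoroacetyl member, 1.94 Å. And how do the two bonds stand within each member? N2-C5 at the transition state of the allyl member, 2.12 Å, and N4-C7, 2.10 Å, are about the same, and N4-C7 at the transition state of the trifluoroacetyl member, 1.94 Å, is shorter than N2-C5, 2.14 Å.

Where does the step end for each member? The reaction energy in electronic energy between the separate, relaxed molecules of the two sides at ωB97M-V/def2-TZVP//B3LYP-D3(BJ)/def2-SVP in the gas phase for the trifluoroacetyl member, -22.3 kcal/mol, is higher than that for the allyl member, -25.7 kcal/mol.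

Now the charges on the reacting atoms. Begin at C5, where the group is attached: the charge on C5 at the transition state of the allyl member, -0.08 e, is more positive than that at the transition state of the trifluoroacetyl member, -0.17 e. Its new partner comes next: the charge on N2 at the transition state of the trifluoroacetyl member, -0.40 e, is more positive than that at the transition state of the allyl member, -0.45 e. What about the atom beside C5? The charge on C7 at the transition state of the trifluoroacetyl member, -0.25 e, is more positive than that at the transition state of the allyl member, -0.30 e.

Does the charge on C7 go along with the barrier here?

In this pair the lower barrier in electronic energy above the separated molecules at ωB97M-V/def2-TZVP//B3LYP-D3(BJ)/def2-SVP in the gas phase goes with the less negative charge on C7 at the transition state.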